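`C[C:9]#[N+:7][O-:2].C1COC([C:3]#[N:8])O1`

The bonds of this step change in a ring of five atoms: C9, N7 and O2 of `C[C:9]#[N+:7][O-:2]`, and C3 and N8 of `C1COC([C:3]#[N:8])O1`. The whole reaction as drawn is `C[C:9]#[N+:7][O-:2].C1COC([C:3]#[N:8])O1>>C[c:9]1[n:7][o:2][c:3](C2OCCO2)[n:8]1`. Two bonds form, C9-N8 and O2-C3, and a new five-membered ring closes in the product. In the drawn reactants C9 is triply bonded to N7, which bears a positive formal charge, while O2 bears the negative one, and C3 is triply bonded to N8. C3 is also attached to a saturated five-membered ring holding two oxygen atoms, and this ring appears unchanged in the product.

The one change between the two reactions sits on C9: the methyl member carries a methyl group there, and the cyclopropyl member, built from `C1CC1[C:9]#[N+:7][O-:2]`, carries a cyclopropyl ring. C9 gains a bond in the step, and the varied group stands directly on this reacting atom. How high is the barrier with each group? Does the change at C9 reach only C9-N8, the new bond at that atom, or also O2-C3 at the other end of the ring? Where does each reaction end?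

Unless the sentence names something else, read every energy as electronic energy at ωB97M-V/def2-TZVP on geometries from B3LYP-D3(BJ)/def2-SVP in the gas phase and every barrier as measured from the separated molecules. In the calculation, from the cyclopropyl member to the methyl member the barrier in electronic energy above the separated molecules at ωB97M-V/def2-TZVP//B3LYP-D3(BJ)/def2-SVP in the gas phase goes up by 1.3 kcal/mol, from 10.4 kcal/mol to 11.7 kcal/mol.

Next come the transition states. Bond orders are Wiberg bond orders in the IAO basis and charges are IAO charges, at B3LYP-D3(BJ)/def2-SVP. As for the position along the path, the transition state is early in both members. The group stands on C9. The bond to ask about next is C9-N8, set against O2-C3 within each member. In the computed structures, C9-N8 and O2-C3 are about equally far along at the transition state of the cyclopropyl member, and at the transition state of the methyl member, C9-N8 and O2-C3 are about equally far along. Set side by side, the two members are about the same in the share of its change in bond order that C9-N8 has made, the share of its change in bond order that O2-C3 has made, the charge on C9, the charge on O2, the charge on N8 and the charge on C3, all at the transition state.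

Beyond the saddle point lies the product, with the new ring closed. At the end of the step, the reaction energy in electronic energy between the separate, relaxed molecules of the two sides at ωB97M-V/def2-TZVP//B3LYP-D3(BJ)/def2-SVP in the gas phase for the cyclopropyl member, -63.4 kcal/mol, is lower than that for the methyl member, -61.7 kcal/mol. For the method that supplied the geometries, the barrier in electronic energy above the separated molecules at B3LYP-D3(BJ)/def2-SVP in the gas phase for the methyl member, 9.2 kcal/mol, is higher than that for the cyclopropyl member, 7.5 kcal/mol.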